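How far along its path does the saddle point of this step lie, and does the step go with others of its kind?

Let us take it slowly and start with the drawing, atom by atom: `C[C:6]1=[C:8](Oc2ccccc2)[C:3](=O)[C:5](=[O:7])[N:9]1C>>C/[C:6]([C:8](Oc1ccccc1)=[C:3]=O)=[N:9]\C.[C-:5]#[O+:7]`.

The starting molecule, `C[C:6]1=[C:8](Oc2ccccc2)[C:3](=O)[C:5](=[O:7])[N:9]1C`, has a five-membered ring of four carbons and one nitrogen. Walk round that ring from the nitrogen. N9 carries a methyl group and is bonded to two ring carbons, C5 and C6. C5 carries the carbonyl oxygen O7. Its neighbour C3 carries a second carbonyl oxygen, which places two carbonyl groups on adjacent ring atoms. C8, the next atom round, is bonded to C3 and bears a phenoxy group, attached through its oxygen. C6 closes the circuit: it carries a second methyl group, has a double bond to C8 and a single bond to N9.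

As drawn, from left to right, this step is a loss of carbon monoxide from a pyrrole-2,3-dione to an imidoylketene.

Now the account of the bonds. Two bonds break, N9-C5 and C5-C3. These are the two ring bonds at C5, which leaves with O7 as carbon monoxide, `[C-:5]#[O+:7]`. C5-O7 is a double bond on the left of the arrow and a triple bond on the right. No bond forms between atoms that were apart. The rest of the ring opens into a chain, `C/[N:9]=[C:6](\C)[C:8](=[C:3]=O)Oc1ccccc1`, and three of its bonds keep their atoms and change their order. N9-C6 rises to a double bond. C8-C6 drops to a single bond. C3-C8 rises to a double bond, and C3 with its oxygen becomes the end of the ketene group.

Count the neighbours as a check. C5 has three on the left and one on the right. C3 and N9 each have three on the left and two on the right. C6 and C8 keep three each. The substituents stay where they were: the phenoxy group on C8, one methyl group on C6 and the other on N9.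

Energies are electronic, at B3LYP-D3(BJ)/def2-SVP in the gas phase, counted from the minimum at the reactant end of the path; how far a bond has come means the share made of its change in Wiberg bond order between the path's two ends. 50.4 kcal/mol is the barrier, +42.9 kcal/mol the reaction energy. At the saddle point N9-C5 measures 2.18 Å (bond order 0.27) and C5-C3 measures 2.39 Å (bond order 0.17). There the two breaking bonds have come 80% of their way on the mean; in its class, 49 steps computed alike, the median is 75% and eight of ten lie between 71% and 78%: this step lies over the upper end of that span. Of these steps the half with a reaction energy of +39.7 kcal/mol or under has its saddle points at a median of 73%, the other half at 75%: in this class the bonds have come less far at the saddle points of the less uphill steps; this step is of the more uphill half. Three classes computed alike, in the order of their median reaction energies, each with that median and with the median of how far the bonds have come at its saddle points: 120 steps of the kind a 1,3-dipolar cycloaddition of an azomethine imine to an alkene: -37.5 kcal/mol, 31%; 54 steps of the kind a ring closure of an alpha-diazoimine to a 1,2,3-triazole: -22.4 kcal/mol, 20%; this step's own class, 49 steps: +39.7 kcal/mol, 75%. Eight of ten or more of the steps of this step's class keep within 4 points of its median; allow for as much on a next step of the class; less far the less uphill that next step is. B3LYP-D3(BJ)/def2-SVP puts this step's reaction energy too high: on the same geometries ωB97M-V/def2-TZVP gives +34.5 kcal/mol. At ωB97M-V/def2-TZVP the median reaction energy for this step's class would be about +31 kcal/mol in place of +39.7 kcal/mol.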